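The step is drawn as `COC(OC)[C:8]#[CH:3].C1CO[BH:2]O1>>COC(OC)/[CH:8]=[CH:3]/[B:2]1OCCO1`. On the alkyne, C3 is the terminal carbon with its one hydrogen, and C8 is attached to a carbon that bears two methoxy groups. B2 is bonded to H2 and to the two oxygen atoms of a ring. The step drawn here, read from left to right, is a hydroboration of an alkyne by a free monomeric borane, boron and hydrogen adding to one side over four centres. Partner A is `[CH:3]#[C:8]C(OC)OC`, which bears C3 and C8, and partner B is `[BH:2]1OCCO1`, which bears H2 and B2.

Setting the two sides of the drawing against each other, C3-B2 and C8-H2 form and B2-H2 breaks. The triple bond between C3 and C8 ends as a double bond. In the product, each of these two carbons carries one hydrogen: C3 also holds the boron, and C8 also holds the methoxy-bearing carbon. The ring on boron and both methoxy groups stay as drawn. Three questions are open. Does the new bond to boron stand level with the new bond to H2 at the saddle point, or is one further along? Does charge pass between the partners, and in which direction? How high is the climb, and where does the step end?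

Along the path the bonds change in one stage, and the saddle point has a single imaginary frequency of 634i cm-1. The optimised structure there has C3-B2 at 1.78 Å and C8-H2 at 1.70 Å and B2-H2 at 1.27 Å at the transition state. For comparison, the path starts with a B2-H2 distance of 1.20 Å at the reactant end of the path and finishes with a C3-B2 distance of 1.55 Å at the product end of the path and a C8-H2 distance of 1.10 Å. Charges are IAO charges and bond orders are Wiberg bond orders in the IAO basis, at B3LYP-D3(BJ)/def2-SVP. The saddle point carries a C3-B2 bond order of 0.52 at the transition state, a C8-H2 bond order of 0.16 and a B2-H2 bond order of 0.66. In terms of progress, C3-B2 has made 52% of its change in bond order, while C8-H2 has made 17% of its change in bond order. Turning to the bond that breaks, B2-H2 has made 31% of its change in bond order. At the transition state, C8-H2 is less advanced than C3-B2, and C3-B2 is further along than B2-H2 at the transition state. The three forming and breaking bonds have made 33% of their change in bond order on average at the transition state. The saddle point is early.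

What moves in the imaginary mode? Of the stretching of the three forming and breaking bonds in the imaginary mode, C8-H2 makes up 80%.

The direction of charge flow comes next: partner A has given up 0.21 e of charge at the transition state, and partner B has taken up 0.21 e of charge at the transition state. In the frontier orbitals of the separate partners, the gap from the HOMO of partner A to the LUMO of partner B at B3LYP-D3(BJ)/def2-SVP, 8.3 eV, and the gap from the HOMO of partner B to the LUMO of partner A at B3LYP-D3(BJ)/def2-SVP, 8.4 eV, are about the same.

The height of the climb remains. Energies are given in enthalpy at ωB97M-V/def2-TZVP//B3LYP-D3(BJ)/def2-SVP in the gas phase and a barrier is counted from the separated molecules, unless something else is named. The calculation gives a 31.7 kcal/mol barrier above the separated molecules, in enthalpy at ωB97M-V/def2-TZVP//B3LYP-D3(BJ)/def2-SVP in the gas phase. Does a polar continuum change this picture of the barrier? The barrier, counted from the separated molecules, moves by 0.4 kcal/mol on the way from the gas phase into the SMD (solvation model based on density) continuum model of acetonitrile, at B3LYP-D3(BJ)/def2-SVP, in electronic energy: the two values count as about the same. The step ends at a -49.4 kcal/mol reaction energy between the separate, relaxed molecules of the two sides, in enthalpy at ωB97M-V/def2-TZVP//B3LYP-D3(BJ)/def2-SVP in the gas phase.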